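`F[C:2]1=[CH:3][CH:7]=[CH:6][C@H:1]1[SiH3:8]>>F[C:2]1([SiH3:8])[CH:3]=[CH:7][CH:6]=[CH:1]1`

`Fc1cccc([C:2]2=[CH:3][CH:7]=[CH:6][C@@H:1]2[SiH3:8])c1>>Fc1cccc([C:2]2([SiH3:8])[CH:3]=[CH:7][CH:6]=[CH:1]2)c1`

The pair shown is made of two reactions of a single class: from left to right as drawn, a [1,5]-sigmatropic shift of a silyl group around a cyclopentadiene ring each time.

Common to both reactions are a five-membered carbon ring, made up of C1, C2, C3, C7 and C6, and a silyl group with its silicon atom Si8. Each side of each reaction holds one molecule. On the left-hand side of the fluoro member and of the 3-fluorophenyl member, C1 is the saturated ring carbon, and it carries Si8 and a hydrogen. On the right-hand side of both, C2 is the saturated ring carbon, and it carries Si8 and the varied group. The right-hand side has the bond Si8-C2, which is absent on the left-hand side, and Si8-C1 is gone. C2-C3 drops to a single bond, and so does C7-C6. C3-C7 rises to a double bond, and so does C1-C6. The one group that differs between the two reactions is the group on C2: a fluorine atom in the fluoro member, and in the 3-fluorophenyl member a benzene ring bound to C2 through one ring carbon, with its fluorine on a meta carbon of that ring. On the left-hand side this group stands on C2, an atom whose bonds change, next to C1, which bears Si8. On the right-hand side it shares C2 with Si8.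

The same structures, optimised at B3LYP-D3(BJ)/def2-SVP, are used for both kinds of energy, and the harmonic frequencies come from that level; both reaction energies are defined alike: the difference between the reactant and the product, each at its lowest located minimum, with the left-hand side subtracted; what is compared throughout is the reaction energy at B3LYP-D3(BJ)/def2-SVP in the gas phase; which member has the lower, that is the more negative, reaction energy is said only for differences above 1.0 kcal/mol; each free energy is that of ideal gases at 1 atm and 298.15 K.

The reaction energies in electronic energy are 9.3 kcal/mol (the fluoro member) and 7.5 kcal/mol (the 3-fluorophenyl member), so that the 3-fluorophenyl member lies 1.8 kcal/mol lower.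

In free energy the fluoro member shows a reaction energy of 9.3 kcal/mol, the 3-fluorophenyl member one of 7.5 kcal/mol; the 3-fluorophenyl member's reaction energy is the lower of the two, by 1.8 kcal/mol.

Run the 3-fluorophenyl member's reaction forwards and the fluoro member's backwards, on paper: the energy of that exchange is the 3-fluorophenyl member's reaction energy less the fluoro member's.

On going from electronic energy to free energy the reaction energy of the fluoro member shifts by 0.0 kcal/mol, the one of the 3-fluorophenyl member by 0.0 kcal/mol; the difference is -1.8 kcal/mol both times: unchanged to the tenth.

For this class the count runs over 127 pairs, which draw on 106 reactions: by size, reaction energies shift by 0.3 kcal/mol in the median and differences change by 0.4 kcal/mol; eight in ten differences change by no more than 0.7 kcal/mol; a lower member can be named in electronic energy in 108 pairs: in free energy the same member is lower in 98, the other in none, and the call is too close in 10; this pair was itself counted.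

In the case of one more pair from this class, the difference in free energy can be put equal to the one in electronic energy, a rule that is off by 0.7 kcal/mol or less eight times out of ten; the ranking is kept in 98 of 108 ranked pairs; single reaction energies are shifted no more than differences in this class: 0.3 kcal/mol against 0.4 kcal/mol in the median; the counts compare one setting with the other and give no verdict on the harmonic treatment.

In this pair the difference is the same to the tenth at both settings, within the rule's 0.7 kcal/mol; in electronic energy as in free energy, the lower reaction energy belongs to the 3-fluorophenyl member.

How often such an estimate holds was counted on some computed cases of the class; for further cases it may hold less often.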